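How far apart do the two barriers quoted for this step lie, and what margin do I keep on a further step of the same kind?

Start with the drawing: `[N-:7]=[N+:9]=[O:6].Clc1ccccc1C[C:3]#[CH:1]>>Clc1ccccc1C[c:3]1[o:6][n:9][n:7][cH:1]1`.

The step drawn here, read from left to right, is a 1,3-dipolar cycloaddition of nitrous oxide to an alkyne.

Now look at what sits on the reacting atoms. In the alkyne, C1 is the terminal carbon and carries one hydrogen. C3, its partner in the triple bond, carries a methylene group, and that methylene links the alkyne to a benzene ring with a chlorine on the ring carbon next to the point of attachment. Nitrous oxide is a chain of three atoms with no substituents: N7 stands at one end with the formal negative charge, N9 in the centre with the formal positive charge, and O6 at the other end. Two bonds form: O6-C3 joins the oxygen end of nitrous oxide to the substituted alkyne carbon, and N7-C1 joins its nitrogen end to the terminal carbon. At the saddle point the reacting atoms form a ring of five atoms. C3-C1 gives up its triple bond. The product holds a new five-membered ring with no formal charges: C3 now bears O6 and the methylene group, and C1 bears N7 and its hydrogen.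

Both barriers count from the separated molecules, at B3LYP-D3(BJ)/def2-SVP, with geometries and harmonic frequencies of that level, as ideal gases at 298.15 K and 1 atm each; in this class two molecules meet at the saddle point. A Gibbs free energy of activation adds to the electronic barrier the changes in zero-point energy, thermal enthalpy and, times minus the temperature, entropy. On this step a correction of +10.7 kcal/mol links the electronic barrier, 23.1 kcal/mol, to the barrier in free energy, 33.8 kcal/mol. Taken alone the entropy term amounts to +10.6 kcal/mol; joining two freely moving molecules into one unit at the saddle point trades translation and rotation for vibration. A median correction of +11.0 kcal/mol comes from 119 counted steps of the class; the range +10.5 kcal/mol to +12.3 kcal/mol covers four of five; the step told here lies inside that range. Expect a further step's barrier in free energy to be its electronic barrier plus 11.0 kcal/mol, with a margin of 1.3 kcal/mol, as in at least four of five counted steps of the class. On this step the rule predicts 34.1 kcal/mol, the calculation finds 33.8 kcal/mol, 0.3 kcal/mol away, inside the margin.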